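Which bonds change in this step, and what can its barrier tell me about a further step of the same class?

Good question; let us begin with the drawing: `CN(C)C(=O)[C@:7]1([S@@:8](C)=[O:3])CCC[CH2:5]1>>CN(C)C(=O)[C:7]1=[CH:5]CCC1.C[S:8][OH:3]`. As drawn, from left to right, this step is a sulfoxide syn elimination. In the reactant, `CN(C)C(=O)C1([S@@](C)=O)CCCC1`, C7 is a member of a five-membered carbon ring and bears two groups: the dimethylamide group, joined through its carbonyl carbon, and a sulfinyl group, whose sulfur S8 carries a methyl group and the oxygen O3. Next to C7 in the ring stands C5, a methylene carbon, and H5 is one of its two hydrogens. Now read across the arrow. H5 passes from C5 to O3: the bond H5-O3 forms and H5-C5 breaks. C7-S8 breaks as well, and S8 leaves C7 with its methyl group and O3. C5-C7 rises to a double bond, and S8-O3 drops from a double to a single bond. The first product, `CN(C)C(=O)[C:7]1=[CH:5]CCC1`, is a cyclopentene with that double bond, and the dimethylamide group sits on C7. The second product, `C[S:8][OH:3]`, is a small molecule in which S8 bears the methyl group and O3, and O3 bears the former H5.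

All barriers rest on electronic energies from B3LYP-D3(BJ)/def2-SVP; nothing was optimised in a solvent model: the gas-phase geometries are kept, and the energy in such a model is computed on them as they are; barriers are heights above the reactant at its lowest located minimum. In the gas phase this step's barrier is 20.7 kcal/mol; in a conductor-like polarizable continuum model of toluene it is 21.0 kcal/mol, and the shift is +0.3 kcal/mol. Looking at all 106 counted steps of this class, the same change of medium shifts the barrier by +1.1 kcal/mol in the median, and by +0.4 kcal/mol to +1.6 kcal/mol in eight of ten; this step, itself counted, lies below that span. Should a further step of the class come up, the barrier in the gas phase plus 1.1 kcal/mol serves as the estimate of the one in the conductor-like model of toluene, plus or minus 0.7 kcal/mol (so far does the span reach from its median); the margin takes up the spread of the shift: how near a continuum model comes to a real solvent is another matter; with 0.7 kcal/mol of margin on 1.1 kcal/mol, eight cases of ten share the sign of the shift, while its size runs from +0.4 kcal/mol to +1.6 kcal/mol. For the step at hand, 20.7 kcal/mol plus 1.1 kcal/mol gives 21.8 kcal/mol, and the calculation in the conductor-like model of toluene has 21.0 kcal/mol; the two lie 0.8 kcal/mol apart, outside the margin; had nothing been added, only 0.3 kcal/mol would lie between the two: this step is served better without the rule. On the same geometries the more reliable ωB97M-V/def2-TZVP gives this step a gas-phase barrier of 33.5 kcal/mol.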